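In `CCC[C:8]#[N+:9][CH-:1]/[C:7](C1CC1)=[N:5]/C>>CCC[c:8]1[n:9][cH:1][c:7](C2CC2)[n:5]1C`, a propyl group sits on C8, a methyl group on N5 and a cyclopropyl group on C7, while C1 carries one hydrogen. N9, bonded to C8 and to C1, bears the formal positive charge, and C1 bears the formal negative charge. The chain of reacting atoms runs C8, N9, C1, C7, N5, so its two ends are C8 and N5.

As drawn, from left to right, this step is a ring closure of a C-imidoyl nitrile ylide to an imidazole.

What changes in the drawing? One bond forms, C8-N5, and it joins the two ends of the chain. The product carries a five-membered ring. In that ring C7-N5 drops to a single bond and C1-C7 rises to a double bond. C8-N9, drawn triple in the reactant, drops to a double bond in the ring of the product. N5 keeps its methyl group, C8 its propyl group and C7 its cyclopropyl group.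

Where do the structures of the path come from? The saddle point and the minima on both sides were optimised at B3LYP-D3(BJ)/def2-SVP in the gas phase. Every other level met here is a single point on those structures. The setting, unless another is named: electronic energy, B3LYP-D3(BJ)/def2-SVP, the gas phase, with a barrier measured from the reactant at its lowest located minimum.

What does each single point do to the barrier for closing C8-N5? With B3LYP-D3(BJ)/def2-SVP as the reference, M06-2X/6-31G(d)//B3LYP-D3(BJ)/def2-SVP moves the barrier, counted from the reactant at its lowest located minimum, by no more than 0.3 kcal/mol, in electronic energy in the gas phase: the two values count as about the same. Next in line, with B3LYP-D3(BJ)/def2-SVP as the reference, ωB97M-V/def2-TZVP//B3LYP-D3(BJ)/def2-SVP gives a barrier, counted from the reactant at its lowest located minimum, that is 1.1 kcal/mol lower, in electronic energy in the gas phase. With B3LYP-D3(BJ)/def2-SVP as the reference, ωB97X-D/def2-SVP//B3LYP-D3(BJ)/def2-SVP moves the barrier, counted from the reactant at its lowest located minimum, by no more than 0.2 kcal/mol, in electronic energy in the gas phase: the two values count as about the same. Lastly, with B3LYP-D3(BJ)/def2-SVP as the reference, ωB97X-D/def2-TZVP//B3LYP-D3(BJ)/def2-SVP moves the barrier, counted from the reactant at its lowest located minimum, by no more than 0.4 kcal/mol, in electronic energy in the gas phase: the two values count as about the same.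

What are the barriers themselves, level by level? Keeping the structures of the saddle point and of the minima on both sides as B3LYP-D3(BJ)/def2-SVP gave them, the barrier in electronic energy above the reactant at its lowest located minimum in the gas phase is 2.2 kcal/mol at B3LYP-D3(BJ)/def2-SVP, 2.5 kcal/mol at M06-2X/6-31G(d), 1.1 kcal/mol at ωB97M-V/def2-TZVP, 2.0 kcal/mol at ωB97X-D/def2-SVP and 1.8 kcal/mol at ωB97X-D/def2-TZVP.

Now the reaction energy, from the reactant to the imidazole ring of the product. The level of the optimisation gives a -60.5 kcal/mol reaction energy between the reactant and the product, each at its lowest located minimum, in electronic energy at B3LYP-D3(BJ)/def2-SVP in the gas phase. Taking the single points in the same order, the calculation arrives at a -68.4 kcal/mol reaction energy between the reactant and the product, each at its lowest located minimum, in electronic energy at M06-2X/6-31G(d)//B3LYP-D3(BJ)/def2-SVP in the gas phase and at a -68.0 kcal/mol reaction energy between the reactant and the product, each at its lowest located minimum, in electronic energy at ωB97M-V/def2-TZVP//B3LYP-D3(BJ)/def2-SVP in the gas phase. The remaining two levels give a -69.6 kcal/mol reaction energy between the reactant and the product, each at its lowest located minimum, in electronic energy at ωB97X-D/def2-SVP//B3LYP-D3(BJ)/def2-SVP in the gas phase and a -67.0 kcal/mol reaction energy between the reactant and the product, each at its lowest located minimum, in electronic energy at ωB97X-D/def2-TZVP//B3LYP-D3(BJ)/def2-SVP in the gas phase.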